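`[CH:8]#[N+:5][NH-:7].C/[CH:4]=[CH:6]/C#N`

The ring in which the bonds change has five atoms, C8, N5, N7, C6 and C4, and it comes from this reaction: `[CH:8]#[N+:5][NH-:7].C/[CH:4]=[CH:6]/C#N>>C[C@@H:4]1[CH:8]=[N:5][NH:7][C@H:6]1C#N`.

The step drawn here, read from left to right, is a 1,3-dipolar cycloaddition of a nitrile imine to an alkene.

Which molecules meet? The nitrile imine `[CH:8]#[N+:5][NH-:7]` is a chain of three heavy atoms: C8 carries one hydrogen and a triple bond to N5, N5 bears the positive formal charge, and N7 carries one hydrogen and the negative formal charge. The alkene `C/[CH:4]=[CH:6]/C#N` has a double bond between C4 and C6, with a methyl group on C4 and a cyano group on C6, drawn trans across it.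

What is new in the product `C[C@@H:4]1[CH:8]=[N:5][NH:7][C@H:6]1C#N`? C8-C4 forms and N7-C6 forms, and these two new bonds close the ring.

What is gone? No pair of bonded atoms comes apart. C8-N5 drops to a double bond, C4-C6 drops to a single bond, and the formal charges on N5 and N7 are gone.

What do the carbons from the alkene become? C4 and C6 are both stereocentres in the product, each bearing one hydrogen.

Throughout this class two molecules become one; the geometries, the harmonic frequencies and the energies all come from one level, B3LYP-D3(BJ)/def2-SVP in the gas phase; both reaction energies are taken between the separate, relaxed molecules of the two sides, the reactant side's energy being taken off the product side's; 298.15 K, every species an ideal gas at 1 atm. This step has an electronic reaction energy of -56.6 kcal/mol; in free energy it stands at -38.0 kcal/mol: a correction of +18.6 kcal/mol. Two molecules end as one, so free motion has turned into vibration: the entropy term alone comes to +14.1 kcal/mol; the remaining +4.5 kcal/mol of the correction comes from zero-point energy and thermal enthalpy. Whatever the class, over 22,021 computed steps in which two molecules become one, the largest with 28 non-hydrogen atoms, around a median of +18.1 kcal/mol, four in five of the corrections lie from +16.1 kcal/mol to +19.7 kcal/mol; where no class is known, add 18.1 kcal/mol to the electronic reaction energy and keep a margin of 2.0 kcal/mol. That count is mostly of cycloadditions, though, and a whole class of any kind can lie outside its margin, often at about 15 kcal/mol. For the 324 steps counted in this class alone the correction has a median of +19.0 kcal/mol and spans +18.1 kcal/mol to +20.4 kcal/mol in four cases of five; this step's own correction lies inside that range. The class's rule gives a further step's reaction energy in free energy as its electronic reaction energy plus 19.0 kcal/mol, give or take 1.4 kcal/mol (how far that range reaches from its median); the two margins come from how far the corrections scatter; the error of the level itself is in neither. The coarser rule, worked on this step, gives -38.5 kcal/mol where the calculation has -38.0 kcal/mol: 0.5 kcal/mol apart, inside the coarser rule's margin of 2.0 kcal/mol. With the class's median instead, -56.6 kcal/mol plus 19.0 kcal/mol makes -37.6 kcal/mol, 0.4 kcal/mol away from the computed -38.0 kcal/mol, inside the class's margin of 1.4 kcal/mol; the nearer estimate is the class's.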